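The forecaster in this case could see the structures, the bonds that change, the level and the medium, and none of the calculation's numbers. The reaction as drawn is `C(C[C@@]1(c2ncccc2)CCOC2(CCCC2)C1)[N:7](CCC[CH2:1][Br:8])Cc1oc(C)cc1>>C(c1ccc(o1)C)[N+:7]1(CCC[CH2:1]1)CC[C@@]1(CC2(CCCC2)OCC1)c1ccccn1.[Br-:8]`. What happens here is a displacement of bromide by an amine of the same chain, which closes a ring. In the reactant N7 is a neutral nitrogen with three carbon substituents: a methylene on a methylfuran ring, a two-carbon link to a ring carbon that also bears a pyridine ring, and a four-carbon chain whose terminal carbon C1 bears Br8. In the product N7 bears a formal positive charge, and Br8 stands as bromide. N7-C1 forms and C1-Br8 breaks. The nitrogen and the four chain carbons make up a five-membered ring in the product.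

The forecaster reasoned that the lone pair of N7 would attack C1 from the back and expel bromide. It reasoned that a neutral molecule gives a cation and a bromide anion here, so charge should separate. It thought that in the gas phase only the attraction within the ion pair would offset that separation. The forecaster thought the substituents on N7 should support positive charge and lower the barrier. An unhindered primary carbon and a good leaving group were expected to help as well. The forecaster argued that the tether would keep the angle at C1 short of linear, at some cost. It judged that five-membered closure should be the comfortable case for such a displacement. Freezing the rotors of the chain was expected to cost some free energy. For the geometry, the forecaster reasoned that charge separation in the gas phase should push the transition state toward the product side. The forecaster expected C1-Br8 to be strongly stretched beyond its normal length. It expected N7-C1 to be fairly short and clearly longer than the final bond.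

OrbMol v2 (a neural network potential) produced both geometries and energies. Counting starts at the minimum at the start of the path, in gas-phase free energy (Grimme's treatment of low modes, 1 atm and 298 K). For this ring closure the computation shows a barrier of 25.0 kcal/mol. The blind forecast of 24.0 kcal/mol for the barrier came out 1.0 kcal/mol too low. The step as a whole carries a reaction energy that comes to 0.1 kcal/mol between the two end minima, the products staying together as an ion pair. A single starting conformer lies behind the barrier.

Now the saddle point itself. GFN2-xTB yielded the Wiberg bond orders. The two changing bonds there carry a bond order of 0.34 for N7-C1 at the saddle point and a bond order of 0.54 for C1-Br8. Turning to distances, the reactant has C1-Br8 at 1.95 Å at the path's reactant end. The computed saddle point has C1-Br8 measuring 2.52 Å in the transition structure. The forecast of 2.55 Å for C1-Br8 ended up 0.03 Å too long. The product shows N7-C1 measuring 1.53 Å at the path's end. At the saddle point this bond stands at an N7-C1 distance of 2.02 Å at the saddle. The forecast of 2.05 Å for N7-C1 was 0.03 Å too long. The potential was trained to match ωB97M-V in def2-TZVPD. The reaction energy is uphill only because nothing solvates the ions in the gas phase: in a polar solvent such a ring closure runs downhill, to the ammonium salt.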